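The bromo member is `Br[C:5]#[N+:8][O-:6].O=C1CC[CH:7]=[C:3]1Br>>O=C1CC[C@@H:7]2[C:5](Br)=[N:8][O:6][C@:3]12Br`, and the methyl member is `Br[C:5]#[N+:8][O-:6].C[C:3]1=[CH:7]CCC1=O>>C[C@@:3]12C(=O)CC[C@@H:7]1[C:5](Br)=[N:8][O:6]2`. Taken from left to right as drawn, the one reaction is a 1,3-dipolar cycloaddition of a nitrile oxide to an alkene and so is the other.

Both reactions have the same molecule on the left-hand side, `[O-:6][N+:8]#[C:5]Br`, in which a bromine atom stands on C5, C5 is triply bonded to N8, and N8 bears O6, with a formal positive charge on N8 and a formal negative charge on O6. Its partner in both is a five-membered ring ketone with a double bond C3-C7; C3 is bonded to the carbonyl carbon, and C7 bears one hydrogen. The right-hand side of each reaction is a single fused bicyclic molecule with no formal charges. Two bonds form, C5-C7 and O6-C3. They close a new five-membered ring of C3, C7, C5, N8 and O6, which shares the C3-C7 bond with the ketone ring. C3-C7 drops to a single bond, and C5-N8 is a double bond on the right-hand side. No pair of atoms bonded on the left-hand side stands apart on the right-hand side. The one group that is changed is the group on C3: a bromine atom in the bromo member, a methyl group in the methyl member. C3 is itself an atom whose bonds change. The group sits on it on both sides: on the left-hand side at one end of the double bond, on the right-hand side beside the new bond to O6.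

The reaction energies compared are electronic ones, for the gas phase; at neither level is a structure relaxed again: reactants and products stand as optimised at B3LYP-D3(BJ)/def2-SVP; two reaction energies within 1.0 kcal/mol of each other are too close to call; otherwise the more negative one is named as the lower; a reaction energy is, for both members, the difference between the separate, relaxed molecules of the two sides, left-hand side subtracted from right-hand side. At M06-2X/def2-TZVP, -46.2 kcal/mol is computed as the reaction energy of the bromo member, -47.5 kcal/mol as that of the methyl member; the methyl member's reaction energy is the lower of the two, by 1.3 kcal/mol. At ωB97M-V/def2-TZVP the reaction energy of the bromo member is -51.3 kcal/mol and that of the methyl member -52.2 kcal/mol; with a difference of 0.9 kcal/mol no lower member is named. Run the methyl member's reaction forwards and the bromo member's backwards, on paper: the energy of that exchange is the methyl member's reaction energy less the bromo member's. From M06-2X/def2-TZVP to ωB97M-V/def2-TZVP, -5.1 kcal/mol is the shift of the bromo member's reaction energy and -4.7 kcal/mol that of the methyl member's: the difference goes from -1.3 kcal/mol to -0.9 kcal/mol, a change of 0.4 kcal/mol. The count for this class covers 865 pairs built from 961 reactions: one reaction energy shifts by 4.3 kcal/mol and a pair's difference by 0.3 kcal/mol (median sizes); in eight pairs out of ten the difference changes by 0.7 kcal/mol at most; a lower member is named at M06-2X/def2-TZVP in 595 pairs; at ωB97M-V/def2-TZVP that member stays lower in 561, gives way in none, and the call is too close in 34; this pair is part of that count. Looking ahead to the next pair of this class, estimate the difference at ωB97M-V/def2-TZVP by the one at M06-2X/def2-TZVP; eight times out of ten the two lie within 0.7 kcal/mol; the ranking is kept in 561 of 595 ranked pairs; the 0.3 kcal/mol of a difference compares with 4.3 kcal/mol for a reaction energy on its own: at least double; whether either level is right in itself, these counts do not say. Held against that rule, this pair's difference changes by 0.4 kcal/mol, within the rule's 0.7 kcal/mol; and a ranking is possible at M06-2X/def2-TZVP (the methyl member lower) but not at ωB97M-V/def2-TZVP.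

How often such an estimate holds was counted on some computed cases of the class; for further cases it may hold less often.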